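"How high is the barrier when this ring opens, and how far has the breaking bond gone at the transition state?"

Let us begin with what the forecaster could see, and what it could not. It had the structures, the bonds that change, the level, the medium and the question, and it saw no number from the calculation. You can stand in the same place, so here is the reaction as drawn: `CO[C:4]1=[CH:7][C:8](=O)[C@H:9]1C(C)C>>CO/[C:4]([CH:7]=[C:8]=O)=[CH:9]\C(C)C`.

As drawn, from left to right, this step is an electrocyclic ring opening of a cyclobutenone to a vinylketene.

Read the structures first. The reactant is a ring of four carbon atoms. C8 bears the ketone oxygen, C4 bears the methoxy group and C9 bears the isopropyl group. Compare the two sides: C8-C9 breaks, C8-C7 rises to a double bond, C4-C9 rises to a double bond, and C7-C4 drops to a single bond. The product is an open chain.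

Now the forecaster's reasoning. The forecaster reasoned that one sigma bond would stretch and break, with the pi electrons redistributing over the ring atoms. It reasoned that C9 would rehybridize from tetrahedral to planar as the isopropyl group swung outward. The forecaster judged the barrier from the kind of reaction alone and named one figure for it. It expected C8-C9 to be stretched at the transition state and guessed a length for that distance. The forecaster expected rehybridization at C9 to be considerable but incomplete. It also expected the cumulene unit at C7 and C8 to be only partly formed. The forecaster concluded from this that the transition state would be central.

Now to what the calculation gives. The path has a single stage. The optimised structures have a C8-C9 distance of 1.57 Å at the reactant end of the path and a C8-C9 distance of 2.15 Å at the transition state. The forecast of 2.15 Å for C8-C9 came out exactly right, which counts as a hit.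

The next question is how far each bond has changed, and for that we need a measure: by bond order is meant the Wiberg bond order in the IAO basis, by charge the IAO charge, at B3LYP-D3(BJ)/def2-SVP. Take the breaking bond by itself: the calculation has a C8-C9 bond order of 0.39 at the transition state. The other three changing bonds show a C8-C7 bond order of 1.39, a C4-C9 bond order of 1.30 and a C7-C4 bond order of 1.27. C8-C9 stands at 59% of its change in bond order. As for where the saddle point sits on the path, the blind forecast that the transition state would be central holds: the transition state is central.

Look next at the two atoms of the breaking bond. The carbonyl carbon carries a charge of 0.37 e on C8 at the reactant end of the path and a charge of 0.40 e on C8 at the transition state. Its former partner carries a charge of -0.16 e on C9 at the reactant end of the path and a charge of -0.24 e on C9 at the transition state.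

That leaves the energy, which needs its convention stated. Unless something else is named, an energy here is an electronic energy with zero-point energy at ωB97M-V/def2-TZVP on geometries from B3LYP-D3(BJ)/def2-SVP in the gas phase, and a barrier is counted from the reactant at its lowest located minimum. Between the two sides the calculation places a 6.6 kcal/mol reaction energy in electronic energy with zero-point energy between the separate, relaxed molecules of the two sides at ωB97M-V/def2-TZVP//B3LYP-D3(BJ)/def2-SVP in the gas phase.

You may also ask what a surrounding medium does to the climb. The calculation tried two solvents, each with two continuum models. Going from the gas phase to a conductor-like polarizable continuum model of toluene at B3LYP-D3(BJ)/def2-SVP, in electronic energy, raises the barrier, counted from the reactant at its lowest located minimum, by 1.1 kcal/mol, and going from the gas phase to the SMD (solvation model based on density) continuum model of toluene at B3LYP-D3(BJ)/def2-SVP, in electronic energy, raises the barrier, counted from the reactant at its lowest located minimum, by 1.3 kcal/mol. Going from the gas phase to a conductor-like polarizable continuum model of acetonitrile at B3LYP-D3(BJ)/def2-SVP, in electronic energy, raises the barrier, counted from the reactant at its lowest located minimum, by 2.1 kcal/mol, and going from the gas phase to the SMD (solvation model based on density) continuum model of acetonitrile at B3LYP-D3(BJ)/def2-SVP, in electronic energy, raises the barrier, counted from the reactant at its lowest located minimum, by 2.2 kcal/mol.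

Last comes the answer to your first question, across the levels of theory. Keeping the structures of the saddle point and of the minima on both sides as B3LYP-D3(BJ)/def2-SVP gave them, the barrier in electronic energy with zero-point energy above the reactant at its lowest located minimum in the gas phase is 22.9 kcal/mol at B3LYP-D3(BJ)/def2-SVP, 23.0 kcal/mol at B3LYP/6-31G(d), 21.0 kcal/mol at B3LYP-D3(BJ)/def2-TZVP, 27.1 kcal/mol at ωB97X-D/6-311+G(d,p) and 25.9 kcal/mol at ωB97M-V/def2-TZVP. The blind forecast of 27.0 kcal/mol for the barrier in electronic energy with zero-point energy above the reactant at its lowest located minimum at ωB97M-V/def2-TZVP//B3LYP-D3(BJ)/def2-SVP in the gas phase came out 1.1 kcal/mol too high, which counts as a hit.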